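Frontier orbital energies are the entry to the reaction `CC(=O)[C:9]#[N+:6][S-:8].CC(C)N(C)[C:1]#[N:5]>>CC(=O)[c:9]1[n:6][s:8][c:1](N(C)C(C)C)[n:5]1`, in which partner A is `CC(=O)[C:9]#[N+:6][S-:8]`, which bears N6, S8 and C9, and partner B is `CC(C)N(C)[C:1]#[N:5]`, which bears C1 and N5. For partner A the calculation places the HOMO of partner A at -6.5 eV at B3LYP-D3(BJ)/def2-SVP and the LUMO of partner A at -2.7 eV at B3LYP-D3(BJ)/def2-SVP. Partner B has the HOMO of partner B at -6.5 eV at B3LYP-D3(BJ)/def2-SVP and the LUMO of partner B at 0.9 eV at B3LYP-D3(BJ)/def2-SVP. Which pairing of an occupied with an empty orbital lies closer in energy? The gap from the HOMO of partner B to the LUMO of partner A at B3LYP-D3(BJ)/def2-SVP, 3.8 eV, is smaller than the gap from the HOMO of partner A to the LUMO of partner B at B3LYP-D3(BJ)/def2-SVP, 7.5 eV.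

The step drawn here, read from left to right, is a 1,3-dipolar cycloaddition of a nitrile sulfide to a nitrile.

The drawn structures show what has to happen. Partner A is a chain of three atoms, C9, N6 and S8, with a triple bond between C9 and N6, a positive formal charge on N6 and a negative one on S8. An acetyl group sits on C9. Partner B has a triple bond between C1 and N5, and C1 carries a nitrogen with a methyl and an isopropyl group. The product is a five-membered ring of two carbons, two nitrogens and one sulfur. Two bonds form, C9-N5 and S8-C1, and they join the two ends of the chain to the two atoms of the nitrile. No bond is drawn as breaking. What happens to these bonds along the path, and how long are they at the saddle point?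

Along the path the bonds change in one stage. The saddle point has a single imaginary frequency of 352i cm-1. The optimised structure has C9-N5 at 1.93 Å and S8-C1 at 2.99 Å at the transition state. C9-N5 makes up 77% of the stretching of the two forming bonds in the imaginary mode, and S8-C1 makes up 23% of the stretching of the two forming bonds in the imaginary mode.

How far has each bond come at this point? The charges are IAO charges and the bond orders are of Wiberg's kind, in the IAO basis, at B3LYP-D3(BJ)/def2-SVP. The two new bonds show C9-N5 with a bond order of 0.38 at the transition state and S8-C1 with a bond order of 0.13. C9-N5 stands at 30% of its change in bond order, and S8-C1 stands at 12% of its change in bond order. Along the path S8-C1 lags behind C9-N5. The two bonds drawn triple in the reactants stand as C9-N6 with a bond order of 2.10 at the transition state and N5-C1 with a bond order of 2.47. On average the two forming bonds stand at 21% of their change in bond order, and the transition state is early.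

Which partner supplies electrons on the way to this structure? Partner B has given up 0.15 e of charge at the transition state, and partner A has taken up 0.15 e of charge at the transition state.

In the finished ring the calculation has C9-N5 at 1.37 Å at the product end of the path and S8-C1 at 1.78 Å.

How high is the climb to the saddle point, and where does the step end? The level is ωB97M-V/def2-TZVP//B3LYP-D3(BJ)/def2-SVP in the gas phase and the energies are given in free energy (harmonic, 1 atm), unless something else is named; a barrier is counted from the complex of the two partners. The climb comes out as a 16.6 kcal/mol barrier in free energy (harmonic, 1 atm) above the complex of the two partners at ωB97M-V/def2-TZVP//B3LYP-D3(BJ)/def2-SVP in the gas phase. The step ends with a reaction energy in free energy (harmonic, 1 atm) between the minima at the two ends of the path at ωB97M-V/def2-TZVP//B3LYP-D3(BJ)/def2-SVP in the gas phase that comes to -48.8 kcal/mol.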